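The drawn reaction `[CH:6]#[N+:3][CH2-:5].N#CC[CH:7]=[CH2:9]>>N#CC[C@H:7]1[CH:6]=[N:3][CH2:5][CH2:9]1` asks for two new bonds, C6-C7 and C5-C9. C7-C9 drops to a single bond and N3-C6 drops from a triple to a double bond in the same step. Both new bonds join `[CH:6]#[N+:3][CH2-:5]`, which supplies C5 and C6, to `[CH2:9]=[CH:7]CC#N`, which supplies C7 and C9. The product `N#CC[C@H]1C=NCC1` holds a five-membered ring.

The second member keeps `C#[N+][CH2-]` and changes one group. Where `[CH2:9]=[CH:7]CC#N` bears the cyanomethyl group on C7, `[CH2:9]=[CH:7][Se]C` bears the methylseleno group on that atom, and the product becomes `C[Se][C@H:7]1[CH:6]=[N:3][CH2:5][CH2:9]1`. The change stands directly on C7, an atom that gains a bond. C9, the methylene end, gains a bond too and lies next to it.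

What does this one group do to the height of the barrier? Does it touch C6-C7, the bond at the substituted carbon, differently from C5-C9, the bond at the methylene end? And where does the step end in each member?

Energies enter with the barrier. Here the level is ωB97M-V/def2-TZVP//B3LYP-D3(BJ)/def2-SVP in the gas phase, energies are told in electronic energy and a barrier is measured from the separated molecules, save where something else is named. From the cyanomethyl member to the methylseleno member the barrier in electronic energy above the separated molecules at ωB97M-V/def2-TZVP//B3LYP-D3(BJ)/def2-SVP in the gas phase goes up by 1.6 kcal/mol, from 5.0 kcal/mol to 6.6 kcal/mol.

The saddle point of each member comes next, and for the bonds in it the bond orders are of Wiberg's kind, in the IAO basis, at B3LYP-D3(BJ)/def2-SVP. The group stands on C7. The bond to ask about now is C6-C7, then C5-C9. C6-C7 at the transition state of the cyanomethyl member, 2.42 Å, and C5-C9, 2.40 Å, are about the same, and at the transition state of the cyanomethyl member, C5-C9 and C6-C7 are about equally far along. The methylseleno member presents its own pair of distances: C6-C7 at the transition state of the methylseleno member, 2.44 Å, and C5-C9, 2.43 Å, are about the same, and C5-C9 and C6-C7 are about equally far along at the transition state of the methylseleno member. Set side by side, the two members are about the same in the C6-C7 distance, the C5-C9 distance, the share of its change in bond order that C6-C7 has made and the share of its change in bond order that C5-C9 has made, all at the transition state.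

Where on the path do these saddle points stand? The transition state is early in both members.

Then the end of the step, with the ring closed in both members. For the two products, the reaction energy in electronic energy between the separate, relaxed molecules of the two sides at ωB97M-V/def2-TZVP//B3LYP-D3(BJ)/def2-SVP in the gas phase for the cyanomethyl member, -76.2 kcal/mol, is higher than that for the methylseleno member, -77.3 kcal/mol.

And the barriers at the level that gave the geometries? The barrier in electronic energy above the separated molecules at B3LYP-D3(BJ)/def2-SVP in the gas phase for the cyanomethyl member, 2.4 kcal/mol, is lower than that for the methylseleno member, 4.6 kcal/mol.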